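`C=[C:3]([O:8]C)[C:6](C)=[C:5](N)N`

Two sigma bonds define this step. C5-O8 forms and C3-O8 breaks, so the methoxy oxygen O8 is handed from C3 to C5 across the carbon C6 that links them. The reactant `C=[C:3]([O:8]C)[C:6](C)=[C:5](N)N` carries O8 on C3, and C3 is joined by a single bond to C6, which is in turn doubly bonded to the diamino carbon C5. In the product `C=[C:3]=[C:6](C)[C:5](N)(N)[O:8]C`, C5 holds both amino groups and the methoxy group. C5-C6 drops to a single bond. C3-C6 rises to a double bond, which leaves C3 with two double bonds, one to the terminal methylene carbon and one to C6. At the saddle point the reacting atoms C3, C6, C5 and O8 form a ring of four atoms.

The saddle point and the minima on either side of it were optimised at B3LYP-D3(BJ)/def2-SVP, and every other level discussed below is a single-point evaluation on those structures. Two questions are then open. How high is the barrier for passing the oxygen through this four-atom ring? And how much does the answer depend on the level at which the energy is evaluated?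

A convention is needed at this point: what follows is electronic energy at B3LYP-D3(BJ)/def2-SVP in the gas phase wherever nothing else is named, with each barrier counted from the minimum at the reactant end of the path. At the geometry's own level the migration has a 61.0 kcal/mol barrier in electronic energy above the minimum at the reactant end of the path at B3LYP-D3(BJ)/def2-SVP in the gas phase. The energy change between the ends of the path is a 22.2 kcal/mol reaction energy in electronic energy between the minima at the two ends of the path at B3LYP-D3(BJ)/def2-SVP in the gas phase.

Turning to the single points in the order of their names, the calculation assigns the step a 67.8 kcal/mol barrier in electronic energy above the minimum at the reactant end of the path at M06-2X/def2-TZVP//B3LYP-D3(BJ)/def2-SVP in the gas phase. As for the shift, set against B3LYP-D3(BJ)/def2-SVP, M06-2X/def2-TZVP//B3LYP-D3(BJ)/def2-SVP raises the barrier, counted from the minimum at the reactant end of the path, by 6.8 kcal/mol, both in electronic energy in the gas phase. The accompanying value for the two minima is an 18.2 kcal/mol reaction energy in electronic energy between the minima at the two ends of the path at M06-2X/def2-TZVP//B3LYP-D3(BJ)/def2-SVP in the gas phase.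

The remaining level yields a 62.8 kcal/mol barrier in electronic energy above the minimum at the reactant end of the path at ωB97M-V/def2-TZVP//B3LYP-D3(BJ)/def2-SVP in the gas phase, along with a 17.1 kcal/mol reaction energy in electronic energy between the minima at the two ends of the path at ωB97M-V/def2-TZVP//B3LYP-D3(BJ)/def2-SVP in the gas phase. For this saddle point, set against B3LYP-D3(BJ)/def2-SVP, ωB97M-V/def2-TZVP//B3LYP-D3(BJ)/def2-SVP raises the barrier, counted from the minimum at the reactant end of the path, by 1.8 kcal/mol, both in electronic energy in the gas phase.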